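A: Both paths leave from the same molecule, `CO[C@@H]1C=C(c2ccoc2)C1=O`, and they differ in where they arrive: one reaches `CO/C=C\C(=C=O)c1ccoc1`, the Z-alkene, and the other reaches `CO/C=C/C(=C=O)c1ccoc1`, the E-alkene.

B: Give me the labelled atoms.

A: The Z-alkene path is `CO[C@@H:8]1[CH:7]=[C:3](c2ccoc2)[C:4]1=O>>CO/[CH:8]=[CH:7]\[C:3](c1ccoc1)=[C:4]=O`, and the E-alkene path is `CO[C@@H:8]1[CH:7]=[C:3](c2ccoc2)[C:4]1=O>>CO/[CH:8]=[CH:7]/[C:3](c1ccoc1)=[C:4]=O`.

B: What does the starting molecule hold?

A: Its ring has four carbon atoms, one of them a ketone carbon. In labels, C4 carries the ketone oxygen, C3 carries the furan ring, and C8 carries the methoxy group and one hydrogen. C3 and C7 share the ring double bond.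

B: And what happens to that ring?

A: C4-C8 breaks, and the ring opens. C3-C7 drops to a single bond, while C7-C8 rises to a double bond and C4-C3 rises to a double bond. C4 ends up in a ketene unit, still bonded to its oxygen.

B: Then the drawn bond changes are alike on the two paths. Where do the two products part?

A: At the new double bond. The methoxy group and C3 stand on the same side of C7-C8 in the Z-alkene and on opposite sides in the E-alkene.

B: That leaves three questions. How far has the breaking bond come at each transition state? How high is each barrier? Do the two products differ in energy?

A: Start with the breaking bond, and a word on the measure: the bond orders are of Wiberg's kind, in the IAO basis, at B3LYP-D3(BJ)/def2-SVP. On the first path, C4-C8 has covered 56% of the way to its product bond order at the Z-alkene transition state.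

B: And on the second?

A: There the calculation has it that C4-C8 has covered 56% of the way to its product bond order at the E-alkene transition state.

B: Now the energies. What convention do we use?

A: For everything that comes next, unless the sentence names something else, read every energy as electronic energy at ωB97M-V/def2-TZVP on geometries from B3LYP-D3(BJ)/def2-SVP in the gas phase and every barrier as measured from the reactant at its lowest located minimum.

B: Then put the two barriers side by side.

A: The calculation finds that going from the Z-alkene path to the E-alkene path lowers the barrier in electronic energy above the reactant at its lowest located minimum at ωB97M-V/def2-TZVP//B3LYP-D3(BJ)/def2-SVP in the gas phase by 11.2 kcal/mol, from 38.5 kcal/mol to 27.3 kcal/mol.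

B: Which path does that leave in front?

A: The E-alkene path is favoured over the Z-alkene path, of the paths computed.

B: What sets the two transition states apart? Take the breaking bond again, compared directly.

A: The share of its change in bond order that C4-C8 has made at the Z-alkene transition state, 56%, and that at the E-alkene transition state, 56%, are about the same.

B: Where does each transition state stand along its path?

A: The transition state is central in both paths.

B: What about the two end points?

A: Between the two ring-opened products, the reaction energy in electronic energy between the reactant and the product, each at its lowest located minimum at ωB97M-V/def2-TZVP//B3LYP-D3(BJ)/def2-SVP in the gas phase on the Z-alkene path, 0.4 kcal/mol, and that on the E-alkene path, 0.5 kcal/mol, are about the same.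

B: One last look: how do the barriers read at the level of the geometries themselves?

A: Read there, the barrier in electronic energy above the reactant at its lowest located minimum at B3LYP-D3(BJ)/def2-SVP in the gas phase on the Z-alkene path, 33.6 kcal/mol, is higher than that on the E-alkene path, 23.1 kcal/mol.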